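The reactant `C[C:1](C)([NH:5]N)[C:4](N)=[O:3]` carries four groups on the quaternary carbon C1: two methyl groups, the hydrazinyl nitrogen N5 and the amide carbon C4. C4 in turn bears an amino group and the carbonyl oxygen O3. In the product `C[C:1]1(C)[O:3][C:4]1(N)[NH:5]N` the hydrazinyl group stands on C4, and O3 bridges C1 and C4 in a ring of three atoms. Read with its labels, the step is `C[C:1](C)([C:4](N)=[O:3])[NH:5]N>>C[C:1]1(C)[O:3][C:4]1(N)[NH:5]N`. The bond N5-C4 forms, the bond C1-O3 forms, and the bond C1-N5 breaks. The bond C4-O3 drops to a single bond. At the transition state the reacting atoms C1, N5, C4 and O3 make up a ring of four atoms.

From the structures alone the forecaster reasoned that nothing in the reactant is prepared for such a shift. It reasoned that the amide carbon should be a poor target for nitrogen, since the amino group already feeds electrons into the carbonyl group. The forecaster judged the product to be costly as well, and it expected the step to run strongly against the energy. The barrier should accordingly be very high, and the transition state was expected to look like the product. The forecaster pictured N5 leaning toward C4 at the outset, with the carbonyl electrons pushed onto O3. It thought that the two methyl groups would support positive character on C1, so that the cleavage of C1-N5 would trigger the rest. The oxygen would then swing in as the closing motion. The forecaster concluded that the path would fall into two parts, migration and then ring closure.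

Two conventions are needed to follow the path: the level is B3LYP-D3(BJ)/def2-SVP in the gas phase and the energies are given in electronic energy, unless something else is named; a barrier is counted from the minimum at the reactant end of the path. Further, by bond order is meant the Wiberg bond order in the IAO basis, by charge the IAO charge. The place to look near the start is the nitrogen atom and its two carbon neighbours: 25% into the stretch of the path in which the bonds change, the electronic energy at B3LYP-D3(BJ)/def2-SVP in the gas phase stands at 47.9 kcal/mol above the minimum at the reactant end of the path; N5-C4 is 1.76 Å long (bond order 0.43), C1-O3 is 2.40 Å long (0.07), C1-N5 is 1.70 Å long (0.74). What remains to be asked is how the oxygen stands toward C1 once the top of the profile has been passed. There, 74% into that stretch the energy stands at 74.5 kcal/mol; N5-C4 is 1.49 Å long (bond order 0.88), C1-O3 is 2.15 Å long (0.42), C1-N5 is 2.36 Å long (0.15).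

Between these two points lies the top itself, and the transition state comes at 68% of the stretch of the path in which the bonds change. On its position: the blind forecast that the transition state would be late holds: judged by how far the bond changes have come, the transition state is late. For the pair of bonds at C1, at the transition state, C1-N5 is further along than C1-O3. Regarding the sequence at C1, the blind forecast that C1-N5 would change before C1-O3 along the path holds: along the path C1-O3 lags behind C1-N5. The new bond to nitrogen can be set against the new bond to oxygen in the same way, and along the path N5-C4 changes before C1-O3. The blind forecast that the path would run in two stages does not hold: along the path the bonds change in one stage.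

How high is the top of the profile? The geometry's own level yields a 75.4 kcal/mol barrier in electronic energy above the minimum at the reactant end of the path at B3LYP-D3(BJ)/def2-SVP in the gas phase. Single-point energies on the same geometries give a 78.1 kcal/mol barrier in electronic energy above the minimum at the reactant end of the path at ωB97M-V/def2-TZVP//B3LYP-D3(BJ)/def2-SVP in the gas phase. As to the height, the blind forecast of 65.0 kcal/mol for the barrier in electronic energy above the minimum at the reactant end of the path at B3LYP-D3(BJ)/def2-SVP in the gas phase came out 10.4 kcal/mol too low.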